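`[CH:9]#[N+:6][O-:7].FC(F)(F)/[N:5]=[CH:3]/c1ccccc1>>FC(F)(F)[N:5]1[CH:9]=[N:6][O:7][C@H:3]1c1ccccc1`

`Br[C:9]#[N+:6][O-:7].FC(F)(F)/[N:5]=[CH:3]/c1ccccc1>>FC(F)(F)[N:5]1[C:9](Br)=[N:6][O:7][C@H:3]1c1ccccc1`

One class holds both reactions shown: taken from left to right as drawn, either one is a 1,3-dipolar cycloaddition of a nitrile oxide to an imine.

Both reactions use the same imine, with a trifluoromethyl group on N5, a phenyl ring on C3, and a double bond between N5 and C3. In the hydrogen member, the left-hand side is this imine plus a nitrile oxide that carries hydrogen on C9. In the bromo member, the imine's partner is a nitrile oxide that carries bromine on C9. Each nitrile oxide is a chain of three atoms, C9, N6 and O7, with a triple bond between C9 and N6, a positive formal charge on N6 and a negative one on O7.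

The right-hand side of each reaction is a single molecule built around a five-membered ring of N5, C9, N6, O7 and C3. The drawing is the same for both members. Two bonds are new, C9-N5 and O7-C3. No bond is lost outright. The C9-N6 triple bond is drawn as a double bond in the ring, N5-C3 drops to a single bond, and the two formal charges are gone.

The one group changed is the one on C9: hydrogen in the hydrogen member, bromine in the bromo member. It sits directly on an atom whose bonds change. On the left-hand side, that atom is the carbon end of the nitrile oxide. On the right-hand side, it is the ring carbon between N5 and N6.

A difference of 1.0 kcal/mol or less is too close to call; above that, the lower reaction energy is the more negative or less positive one; a reaction energy is, for both members, the difference between the separate, relaxed molecules of the two sides, left-hand side subtracted from right-hand side; structures are not part of the comparison: reactants and products are those of B3LYP-D3(BJ)/def2-SVP, and so are the harmonic frequencies; what is compared throughout is the reaction energy at B3LYP-D3(BJ)/def2-SVP in the gas phase; free energy is meant at 298.15 K, with each molecule as an ideal gas at 1 atm; two molecules end as one in both reactions: translation and rotation are given up for vibration, a loss of entropy that the free energy counts and the electronic energy does not.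

In electronic energy the reaction energy of the hydrogen member is -33.3 kcal/mol and that of the bromo member -35.9 kcal/mol: the bromo member is lower in reaction energy by 2.6 kcal/mol.

Taken in free energy, the reaction energy is -17.7 kcal/mol in the hydrogen member's case and -19.6 kcal/mol in the bromo member's; the difference comes to 1.9 kcal/mol, and the lower value belongs to the bromo member.

Run the bromo member's reaction forwards and the hydrogen member's backwards, on paper: the energy of that exchange is the bromo member's reaction energy less the hydrogen member's.

On going from electronic energy to free energy the reaction energy of the hydrogen member shifts by +15.6 kcal/mol, the one of the bromo member by +16.3 kcal/mol; with its sign, the difference is -2.6 kcal/mol before and -1.9 kcal/mol after the change, 0.7 kcal/mol apart.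

The count for this class covers 79 pairs built from 66 reactions: by size, reaction energies shift by 17.2 kcal/mol in the median and differences change by 0.8 kcal/mol; eight in ten differences change by no more than 1.9 kcal/mol; ranking is possible in electronic energy for 66 pairs: in free energy the ranking comes out the same in 57, opposite in none, too close to call in 9; that count includes this pair.

Looking ahead to the next pair of this class, take the difference as it stands in electronic energy and use that value in free energy: eight pairs out of ten stay within 1.9 kcal/mol; the ranking is kept in 57 of 66 ranked pairs; the 0.8 kcal/mol of a difference compares with 17.2 kcal/mol for a reaction energy on its own: at least double; what is measured is the change of the kind of energy, not the error of the harmonic treatment.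

Held against that rule, this pair's difference changes by 0.7 kcal/mol, within the rule's 1.9 kcal/mol; the ranking is the same both times: the bromo member lies lower in electronic energy and in free energy.

How often such an estimate holds was counted on some computed cases of the class; for further cases it may hold less often.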